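Take the reaction as drawn and read off the groups at its reacting atoms: `COC(OC)[C:9](=[O:5])/[CH:2]=[C:7](/C)[O:8][C:3](C)=O>>COC(OC)/[C:9]([O:5][C:3](C)=O)=[CH:2]/[C:7](C)=[O:8]`. As drawn, from left to right, this step is a 1,5-shift of an acyl group between the two oxygens of an enol ester of a 1,3-dicarbonyl compound.

What sits on C9 in the reactant? There is a dimethoxymethyl group, a carbon bearing two methoxy groups and one hydrogen, and there is the carbonyl oxygen O5, which makes C9 a ketone carbon. C9 is also joined to C2, which carries one hydrogen. C2 is joined to C7 by the carbon-carbon double bond, and C7 bears a methyl group and O8. And what is on O8? An acetyl group, attached through its carbonyl carbon C3, which bears a methyl group and its own carbonyl oxygen.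

Now trace a path from one oxygen to the other: O5, C9, C2, C7, O8. That makes five atoms, and C3 is bonded to O8 at one end of this path.

Which bonds change? At C3, the new bond O5-C3 forms and O8-C3 breaks. Along the path, C9-C2 rises to a double bond and C2-C7 drops to a single bond. C7-O8 rises to a double bond, and O5-C9 drops to a single bond. The dimethoxymethyl group and the two methyl groups stay on the same atoms in both structures, and the carbonyl oxygen of the acetyl group stays on C3.

What is new in the product? O5 now bears the acetyl group, C9 is doubly bonded to C2, and C7 is a ketone carbon with O8 as its carbonyl oxygen.

Both barriers count from the reactant at its lowest located minimum, at B3LYP-D3(BJ)/def2-SVP in the gas phase, with geometries and harmonic frequencies of that level; in this class one molecule passes through the saddle point. The energy that vibrations keep at absolute zero, the zero-point energy, differs between starting point and saddle point: that difference is added. A correction of -0.7 kcal/mol leads from 12.3 kcal/mol in electronic energy to 11.6 kcal/mol with zero-point energy. In the 213 reactions counted for this class the median correction is -0.5 kcal/mol, four in five from -0.9 kcal/mol to -0.3 kcal/mol. Taking 0.5 kcal/mol off the electronic barrier of each of these reactions gave the one with zero-point energy to within 0.4 kcal/mol in at least four cases in five: the margin to keep. Here: 11.8 kcal/mol with the median correction, 11.6 kcal/mol by the calculation: 0.2 kcal/mol apart, inside the margin.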